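`C/[N+:8]([O-:3])=[CH:6]/c1cccc(C(F)(F)F)c1.FC[C:5]#[CH:7]`

Start from the drawing. On one side, C6 carries a hydrogen and a phenyl ring with a trifluoromethyl group in the meta position, and it is double-bonded to N8. N8 carries a methyl group and a formal positive charge, and its other neighbour is O3, which has the formal negative charge. On the other side sits a terminal alkyne: C7 holds a hydrogen, C5 holds a fluoromethyl group, and the triple bond joins the two. The reaction as drawn: `C/[N+:8]([O-:3])=[CH:6]/c1cccc(C(F)(F)F)c1.FC[C:5]#[CH:7]>>C[N:8]1[O:3][C:5](CF)=[CH:7][C@@H:6]1c1cccc(C(F)(F)F)c1`

As drawn, from left to right, this step is a 1,3-dipolar cycloaddition of a nitrone to an alkyne.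

Compare the two sides of the drawing. C6-C7 forms and O3-C5 forms, so the aryl-bearing carbon C6 gets the alkyne carbon with the hydrogen, and O3 gets the alkyne carbon with the fluoromethyl group. C6-N8 drops to a single bond. C7-C5 is a triple bond on the left and a double bond on the right. N8-O3 is drawn single on both sides.

The product is drawn with a five-membered ring in which a nitrogen and an oxygen are neighbours. C6, N8 and O3 come from the one partner, C5 and C7 from the other. The methyl group stays on N8, the fluoromethyl group on C5 and the aryl ring on C6, and C6 is drawn as a stereocentre.

Conventions for these notes: the setting, unless another is named: electronic energy, B3LYP-D3(BJ)/def2-SVP, the gas phase, with a barrier measured from the complex of the two partners. By bond order is meant the Wiberg bond order in the IAO basis.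

Where does the transition state lie? The transition state lies at 41% of the stretch of the path in which the bonds change. How far have the bond changes come there? Judged by how far the bond changes have come at the transition state, 33% on average (under 40% early, over 60% late), the transition state is early; the per cent of the stretch says where it lies on the way, which is another measure. How high is this saddle point? The calculation finds a barrier of 16.4 kcal/mol at B3LYP-D3(BJ)/def2-SVP in the gas phase, in electronic energy, above the complex of the two partners. Beside it stands a barrier of 18.6 kcal/mol at ωB97M-V/def2-TZVP//B3LYP-D3(BJ)/def2-SVP in the gas phase, in electronic energy, above the complex of the two partners.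

Along the path the bonds change in one stage. Look next at the atoms C6, C7, O3 and C5. At 50% of the stretch of the path in which the bonds change, the electronic energy at B3LYP-D3(BJ)/def2-SVP in the gas phase is 15.3 kcal/mol above the complex of the two partners, with C6-C7 at 2.04 Å (bond order 0.49), O3-C5 at 2.02 Å (0.42). Stay with C6-C7 and O3-C5. At 96% of that stretch the energy is -24.1 kcal/mol, with C6-C7 at 1.57 Å (bond order 0.94), O3-C5 at 1.47 Å (0.95). The point at 96% of that stretch is not the path's end: its energy stands 13.8 kcal/mol above the minimum at the product end of the path. For the step, the calculation gives a -37.9 kcal/mol reaction energy at B3LYP-D3(BJ)/def2-SVP in the gas phase, in electronic energy, between the minima at the two ends of the path.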